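`C1COC([C:2](=[O:7])/[CH:8]=[CH:6]\[O:4][SiH3:5])O1`

A: C2 bears O7 as a carbonyl oxygen and carries a dioxolane ring, C8 links C2 to C6, and C6 holds O4, which in turn bears the silyl group Si5. As drawn, the step is `C1COC([C:2](=[O:7])/[CH:8]=[CH:6]\[O:4][SiH3:5])O1>>C1COC(/[C:2]([O:7][SiH3:5])=[CH:8]/[CH:6]=[O:4])O1`. As drawn, from left to right, this step is a 1,5-shift of a silyl group between the two oxygens of a silyl enol ether of a 1,3-dicarbonyl compound.

B: Which bonds change?

A: O7-Si5 forms and O4-Si5 breaks. On the drawing, C2-C8 rises to a double bond, C6-O4 rises to a double bond, O7-C2 drops to a single bond and C8-C6 drops to a single bond.

B: What height would one expect from the structures alone?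

A: The forecaster pictured silicon as roughly pentacoordinate, partly bonded to both oxygens. The forecaster reasoned that no charge separation would be needed. The forecaster assumed that no bond would be fully broken before new ones formed. An unsubstituted silyl group should offer no hindrance.

B: And the balance between the two ends?

A: The forecaster reasoned that trading a ketone carbonyl for an aldehyde carbonyl would cost energy. A more substituted enol ether double bond should give part of that back. The forecaster thought the neighbouring acetal would nudge the balance toward the product. The forecaster concluded that the step would be nearly thermoneutral and very slightly uphill.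

B: How high is the climb, then?

A: What follows is electronic energy at ωB97M-V/def2-TZVP on geometries from B3LYP-D3(BJ)/def2-SVP in the gas phase wherever nothing else is named, with each barrier counted from the reactant at its lowest located minimum. The calculation gives a 4.7 kcal/mol barrier in electronic energy above the reactant at its lowest located minimum at ωB97M-V/def2-TZVP//B3LYP-D3(BJ)/def2-SVP in the gas phase. The blind forecast of 22.0 kcal/mol for the barrier in electronic energy above the reactant at its lowest located minimum at ωB97M-V/def2-TZVP//B3LYP-D3(BJ)/def2-SVP in the gas phase lies 17.3 kcal/mol over the calculated value.

B: What comes next?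

A: That leaves a 4.7 kcal/mol barrier in electronic energy with zero-point energy above the reactant at its lowest located minimum at ωB97M-V/def2-TZVP//B3LYP-D3(BJ)/def2-SVP in the gas phase.

B: And enthalpy?

A: Here the step shows a 4.1 kcal/mol barrier in enthalpy above the reactant at its lowest located minimum at ωB97M-V/def2-TZVP//B3LYP-D3(BJ)/def2-SVP in the gas phase.

B: Free energy next, with every mode harmonic.

A: That route brings a 6.4 kcal/mol barrier in free energy (harmonic, 1 atm) above the reactant at its lowest located minimum at ωB97M-V/def2-TZVP//B3LYP-D3(BJ)/def2-SVP in the gas phase.

B: And with the low modes handled apart?

A: Their treatment yields a 5.6 kcal/mol barrier in free energy (low modes after Grimme, 1 atm) above the reactant at its lowest located minimum at ωB97M-V/def2-TZVP//B3LYP-D3(BJ)/def2-SVP in the gas phase.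

B: What is the standard state of a free energy for dissolved species?

A: It is the reference at which each species is counted, a fixed amount per litre in place of a fixed pressure.

B: What does that reference give for this step?

A: The harmonic route ends at a 6.4 kcal/mol barrier in free energy (harmonic, 1 M) above the reactant at its lowest located minimum at ωB97M-V/def2-TZVP//B3LYP-D3(BJ)/def2-SVP in the gas phase. The low-mode route ends at a 5.6 kcal/mol barrier in free energy (low modes after Grimme, 1 M) above the reactant at its lowest located minimum at ωB97M-V/def2-TZVP//B3LYP-D3(BJ)/def2-SVP in the gas phase.

B: Where does the step lead?

A: The path shows a reaction energy of -0.5 kcal/mol in electronic energy between the minima at the two ends of the path at ωB97M-V/def2-TZVP//B3LYP-D3(BJ)/def2-SVP in the gas phase. The geometry level has a reaction energy of -0.5 kcal/mol in electronic energy between the minima at the two ends of the path at B3LYP-D3(BJ)/def2-SVP in the gas phase. The separated molecules show a reaction energy of -0.4 kcal/mol in electronic energy between the separate, relaxed molecules of the two sides at ωB97M-V/def2-TZVP//B3LYP-D3(BJ)/def2-SVP in the gas phase. The blind forecast of 1.0 kcal/mol for the reaction energy in electronic energy between the separate, relaxed molecules of the two sides at ωB97M-V/def2-TZVP//B3LYP-D3(BJ)/def2-SVP in the gas phase lies 1.4 kcal/mol over the calculated value and counts as a hit.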